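How do I read this step from its structures? Take the drawing, `ClC=[C:7]=[O:9].O=[C:5]=[CH:6]Br>>O=[C:5]1[O:9]/[C:7](=C\Cl)[C@@H:6]1Br`, and look at what sits on and next to the reacting atoms. As drawn, from left to right, this step is a [2+2] cycloaddition of two ketenes to a 4-alkylidene beta-lactone (the diketene type). On the left stand two ketenes. In chloroketene, `ClC=[C:7]=[O:9]`, C7 is the central carbon, double-bonded to O9, and the carbon next to it carries a chlorine and a hydrogen. In bromoketene, `O=[C:5]=[CH:6]Br`, C5 is the central carbon with its own oxygen, and C6 next to it carries a bromine and a hydrogen. On the right stands one molecule, `O=[C:5]1[O:9]/[C:7](=C\Cl)[C@@H:6]1Br`, with a four-membered ring of C5, O9, C7 and C6. Two bonds are new, C6-C7 and C5-O9. C6-C5 drops to a single bond. C7-O9 drops to a single bond. C5 stands in the ring as a carbonyl carbon, and O9 as the ring oxygen. The drawing fixes the geometry of the double bond at C7 and the configuration at C6, which has four different groups. Electronic energies in the gas phase are used throughout; reaction energies are differences between the separate, relaxed molecules of the two sides; the geometries come from B3LYP-D3(BJ)/def2-SVP and stay the same at both levels. This step's reaction energy is -36.0 kcal/mol at B3LYP-D3(BJ)/def2-SVP and -30.6 kcal/mol at B3LYP-D3(BJ)/def2-TZVP: the reaction energy shifts by +5.4 kcal/mol. Over 134 counted steps of this class, the shift has its median at +6.4 kcal/mol; +5.9 kcal/mol to +7.2 kcal/mol holds eight of ten; this step is not among those counted; it lies under that span. For a further step in this class, the class's rule gives that step's reaction energy at B3LYP-D3(BJ)/def2-TZVP as the one at B3LYP-D3(BJ)/def2-SVP plus 6.4 kcal/mol, give or take 0.8 kcal/mol, as far as that span reaches from the median; such a margin covers the move from one level to the other and says nothing of the error left at the second. On this step: -36.0 kcal/mol plus 6.4 kcal/mol gives -29.6 kcal/mol, against -30.6 kcal/mol at B3LYP-D3(BJ)/def2-TZVP; the two values lie 1.0 kcal/mol apart, outside the margin.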